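The 4-acetylphenyl member: `CC(=O)c1ccc([C:9](=O)[O:3]/[CH:2]=[CH:7]\[C:4](C)=[O:1])cc1>>CC(=O)c1ccc([C:9](=O)[O:1]/[C:4](C)=[CH:7]\[CH:2]=[O:3])cc1`. The oxazol-2-yl member: `C[C:4](=[O:1])/[CH:7]=[CH:2]\[O:3][C:9](=O)c1ncco1>>C/[C:4]([O:1][C:9](=O)c1ncco1)=[CH:7]/[CH:2]=[O:3]`. One class holds both reactions shown: taken from left to right as drawn, either one is a 1,5-shift of an acyl group between the two oxygens of an enol ester of a 1,3-dicarbonyl compound.

Same in both members: a five-atom chain O1, C4, C7, C2, O3, with a methyl group on C4 and one hydrogen each on C7 and C2, plus the acyl carbon C9, which carries a doubly bonded oxygen of its own. Left-hand side, either member: an enol ester with its ester oxygen at the C2 end of the chain and a methyl ketone at the C4 end. Right-hand side, either member: again an enol ester, this time with its ester oxygen on the methyl-bearing C4, and an aldehyde at the C2 end. Bonds, same for both: the right-hand side has O1-C9, and O3-C9 is gone. C4-C7 rises to a double bond and C2-O3 rises to a double bond, while O1-C4 drops to a single bond and C7-C2 drops to a single bond. The one group that differs is the ring on C9: a 4-acetylphenyl group in the 4-acetylphenyl member, an oxazol-2-yl group in the oxazol-2-yl member. On both sides it sits right on C9, an atom whose bonds change, with O3 as the ester oxygen on the left and O1 on the right. The chain bonds that change lie beyond that ester oxygen.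

Reactants and products keep the structures optimised at B3LYP-D3(BJ)/def2-SVP, at whichever level their energy is computed; right-hand side less left-hand side, taken between the reactant and the product, each at its lowest located minimum: that is either member's reaction energy; neither the kind of energy nor the medium changes: each number is an electronic reaction energy in the gas phase; a difference of 1.0 kcal/mol or less is too close to call; above that, the lower reaction energy is the more negative or less positive one. Taken at B3LYP-D3(BJ)/def2-SVP, the reaction energy is 3.5 kcal/mol in the 4-acetylphenyl member's case and 3.7 kcal/mol in the oxazol-2-yl member's; neither is named as the lower, since 0.2 kcal/mol is too close to call. The 4-acetylphenyl member has a reaction energy of 5.4 kcal/mol at ωB97M-V/def2-TZVP, the oxazol-2-yl member one of 3.5 kcal/mol, so that the oxazol-2-yl member lies 1.9 kcal/mol lower. The difference, the oxazol-2-yl member's reaction energy less the 4-acetylphenyl member's, is itself a reaction energy: that of a formal exchange, the oxazol-2-yl member's reaction run forwards and the 4-acetylphenyl member's run backwards. On going from B3LYP-D3(BJ)/def2-SVP to ωB97M-V/def2-TZVP the reaction energy of the 4-acetylphenyl member shifts by +1.9 kcal/mol, the one of the oxazol-2-yl member by -0.2 kcal/mol; with its sign, the difference is +0.2 kcal/mol before and -1.9 kcal/mol after the change, 2.1 kcal/mol apart. From 234 reactions of this class 310 pairs were formed and counted: this change of level shifts a reaction energy by 0.3 kcal/mol and the difference within a pair by 0.3 kcal/mol, median sizes; in eight pairs out of ten the difference changes by at most 0.8 kcal/mol; of 83 pairs with a lower member at B3LYP-D3(BJ)/def2-SVP, that member is still the lower at ωB97M-V/def2-TZVP in 56, the other one in none, and the call is too close in 27; the pairs counted for the class include this pair. For one more pair from the class, take the difference as it stands at B3LYP-D3(BJ)/def2-SVP and use that value at ωB97M-V/def2-TZVP: eight pairs out of ten stay within 0.8 kcal/mol; of the 83 ranked pairs the ranking survives in 56; single reaction energies are shifted no more than differences in this class: 0.3 kcal/mol against 0.3 kcal/mol in the median; what is measured is the change of level, not the error of either level. Carried over unchanged, this pair's difference would be off by 2.1 kcal/mol, outside the 0.8 kcal/mol allowed; at B3LYP-D3(BJ)/def2-SVP no lower member can be named, while at ωB97M-V/def2-TZVP the oxazol-2-yl member lies lower.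

How often such an estimate holds was counted on some computed cases of the class; for further cases it may hold less often.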